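The bonds to be made and broken can be read from the reaction as drawn: `C[C:8](C(=[OH+])[C:1](C)=[CH2:5])=[CH2:9]>>C[C+:8]1C(O)=[C:1](C)[CH2:5][CH2:9]1`. On the left stands one open-chain cation, `C[C:8](C(=[OH+])[C:1](C)=[CH2:5])=[CH2:9]`, a ketone protonated at its oxygen, with the formal positive charge drawn on that oxygen. On the right stands `C[C+:8]1C(O)=[C:1](C)[CH2:5][CH2:9]1`, also a cation, and its skeleton now contains a five-membered ring made of carbon atoms alone. The step drawn here, read from left to right, is a Nazarov cyclisation.

Read along the chain of the reactant, the carbon atoms run C5, C1, the unlabelled central carbon, C8, C9. The central carbon carries the oxygen. C1 and C8 stand on either side of it, and each bears one methyl group. C5 and C9 are the two methylene ends of the chain, and each carries two hydrogens and no other group. Swapping C1 with C8 and C5 with C9 maps the drawn reactant onto itself.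

One bond forms: C9-C5, the new bond between the two methylene ends. It joins the termini of the chain, so a ring closes. No bond is marked as breaking. C9-C8 drops to a single bond, and C1-C5 drops to a single bond. In the product, C5 and C9 are both ring methylene groups, each still carrying its two hydrogens, and they are now bonded to each other.

The central carbon changes as well, as drawn. In the reactant it is double-bonded to the oxygen and singly bonded to C1 and C8. In the product it carries a hydroxyl group, is double-bonded to C1 and stays singly bonded to C8. The formal positive charge is now drawn on C8, which keeps its methyl group and has the hydroxyl-bearing carbon as a neighbour. C1 keeps its methyl group too and is a member of the ring double bond.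

How far a bond has come means the share that it has made of its change in Wiberg bond order between the path's two ends; energies are electronic, at B3LYP-D3(BJ)/def2-SVP, in the gas phase, counted from the minimum at the reactant end of the path. The barrier comes to 11.6 kcal/mol, the reaction energy to -20.5 kcal/mol. The saddle point has C9-C5 at 2.23 Å (bond order 0.38). The forming bond has come 35% of its way at the saddle point; the 134 steps of its class computed alike show a median of 40%, eight of ten between 33% and 50%: this step lies inside that span. Halved at the median of their reaction energies, -5.8 kcal/mol, these steps show a median of 36% at the saddle points of the half with the lower reaction energies and of 46% in the other half: in this class the bonds have come less far at the saddle points of the steps with the lower reaction energies; this step is of the half with the lower reaction energies. Beside two other classes computed alike, from the most downhill on, each with its median reaction energy and the median of how far the bonds have come at its saddle points: 129 steps of the kind a 1,3-dipolar cycloaddition of a nitrile oxide to an alkyne: -76.2 kcal/mol, 18%; 470 steps of the kind a 1,3-dipolar cycloaddition of an azide to an alkene: -20.4 kcal/mol, 35%; this step's own class, 134 steps: -5.8 kcal/mol, 40%. In this step's class the bonds have come within 10 points of the class's median in eight of ten or more of the steps: so much to allow for on a next step of the class; less far the lower that next step's reaction energy.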